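Seeing `Fc1ccc([N:7]=[N+:4]=[N-:8])cc1.CC(=O)OCC[C:6]#[CH:2]>>CC(=O)OCC[c:6]1[n:8][n:4][n:7](-c2ccc(F)cc2)[cH:2]1`, one would first ask how much the substituents should matter, and one would expect their effects to be modest. As drawn, from left to right, this step is a 1,3-dipolar cycloaddition of an azide to an alkyne. Partner A is `[N-:8]=[N+:4]=[N:7]c1ccc(F)cc1`, which bears N4, N7 and N8, and partner B is `[CH:2]#[C:6]CCOC(C)=O`, which bears C2 and C6.

The drawing of partner A shows a chain of three nitrogens. N4 stands in the middle with the formal positive charge, N8 stands at the end with the formal negative charge, and N7 is bonded to an aromatic ring that carries fluorine in the para position. Partner B ends in the triple bond C2-C6. C2 bears a hydrogen, and C6 bears a chain of two methylene groups that leads through oxygen to the ester group. Two new bonds form, N7-C2 and N8-C6. The product holds a ring of five atoms.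

The forecaster reasoned that the para fluorine would be weakly electron-withdrawing. It concluded that the azide would become a somewhat better electrophilic partner. The forecaster judged the alkyne to be essentially unactivated because two saturated carbons would keep the ester group from conjugating with the triple bond. With neither partner expected to be strongly polarized, the barrier should depend mainly on the energy needed to bend the azide and the alkyne. The forecaster expected a strongly exothermic step, and it reasoned that this would push the transition state early, with both forming bonds still long. The forecaster reasoned that C2 would be the freer end of the alkyne, but N7 would be held back by its aryl group. N8 should be the more reactive end of the azide, so N8-C6 should come out marginally shorter than N7-C2.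

The calculation begins with the geometry of the saddle point, where the reacting atoms form a ring of five atoms. The optimised structure has N7-C2 measuring 2.16 Å at the transition state. The forecast of 2.25 Å for N7-C2 proved 0.09 Å too long, which counts as a hit. The second forming bond shows N8-C6 measuring 2.17 Å. The forecast of 2.18 Å for N8-C6 proved 0.01 Å too long, which counts as a hit. The ring closes with N7-C2 measuring 1.36 Å at the product end of the path and N8-C6 measuring 1.37 Å.

Lengths alone leave open how much bonding exists at the saddle point. The charges are IAO charges and the bond orders are of Wiberg's kind, in the IAO basis, at B3LYP-D3(BJ)/def2-SVP. The structure carries an N7-C2 bond order of 0.29 at the transition state and an N8-C6 bond order of 0.30. The bonds of the two partners stand at an N7-N4 bond order of 1.40, an N4-N8 bond order of 2.14 and a C2-C6 bond order of 2.52. N7-C2 has made 24% of its change in bond order, and N8-C6 has made 23% of its change in bond order. The two forming bonds have made 23% of their change in bond order on average. The blind forecast that the transition state would be early holds: this is an early transition state. The path has a single stage, and along the path N7-C2 and N8-C6 change together. The forming ring shows a synchronicity of 0.99 at the transition state.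

The four atoms of the new bonds can be followed one at a time. For N7, the reactant end has a charge of -0.25 e on N7 at the reactant end of the path, and the saddle point has a charge of -0.18 e on N7 at the transition state. Its partner atom starts with a charge of -0.23 e on C2 at the reactant end of the path and then carries a charge of -0.20 e on C2 at the transition state. The second pair reads in the same way, with a charge of -0.19 e on N8 at the reactant end of the path and a charge of -0.15 e on N8 at the transition state, then a charge of -0.03 e on C6 at the reactant end of the path and a charge of -0.04 e on C6 at the transition state. Counted over whole molecules, the saddle point has a net charge of -0.01 e on partner A at the transition state and a net charge of 0.01 e on partner B at the transition state.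

The frontier orbitals of the two isolated molecules offer one further comparison. The gap from the HOMO of partner A to the LUMO of partner B at B3LYP-D3(BJ)/def2-SVP, 6.7 eV, is larger than the gap from the HOMO of partner B to the LUMO of partner A at B3LYP-D3(BJ)/def2-SVP, 6.2 eV.

What remains is the energy of the step. Unless something else is named, barriers are counted from the separated molecules and given in electronic energy, in the gas phase, at ωB97M-V/def2-TZVP//B3LYP-D3(BJ)/def2-SVP. Each partner pays for reaching its geometry at the saddle point. The electronic distortion energy of partner A at B3LYP-D3(BJ)/def2-SVP in the gas phase, 20.6 kcal/mol, is larger than that of partner B, 9.9 kcal/mol. The contact between the two brings an electronic interaction energy of -18.9 kcal/mol between the two distorted partners at the transition state at B3LYP-D3(BJ)/def2-SVP in the gas phase. The overall step comes to a -73.4 kcal/mol reaction energy between the separate, relaxed molecules of the two sides, in electronic energy at ωB97M-V/def2-TZVP//B3LYP-D3(BJ)/def2-SVP in the gas phase. The climb to the saddle point appears in the first evaluation as an 11.5 kcal/mol barrier above the separated molecules, in electronic energy at B3LYP-D3(BJ)/def2-SVP in the gas phase. The second evaluation of the same climb gives an 18.1 kcal/mol barrier above the separated molecules, in electronic energy at ωB97M-V/def2-TZVP//B3LYP-D3(BJ)/def2-SVP in the gas phase. The blind forecast of 25.0 kcal/mol for the barrier in electronic energy above the separated molecules at ωB97M-V/def2-TZVP//B3LYP-D3(BJ)/def2-SVP in the gas phase proved 6.9 kcal/mol too high.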